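Around the reacting atoms of the step `[H]/[N:4]=[N+:3](/[C-:1]=C)[C:2](=C)C=C>>[H]/[N:4]=[N:3]/[C:1](=C)[C:2](=C)C=C` sit a methylene end on C1, a methylene end and a vinyl group on C2, and a hydrogen on N4. A carbon-carbon bond forms and a carbon-nitrogen bond breaks: this step and the other members of its class, steps that start from one molecule, taken from a public data set and computed anew, share this pattern of bonds. The sorting looks at the changing bonds and at which of them share an atom, at nothing beyond in the molecule; the members hold up to 10 non-hydrogen atoms. The reactant is an open-chain molecule of six carbon atoms and two nitrogen atoms, and it holds no ring. N3 stands at its centre: this atom bears the formal positive charge and is bonded to three atoms, doubly to N4 and singly to C1 and C2. C1 bears the formal negative charge, is bonded to N3 and doubly to its methylene carbon, and carries no hydrogen. C2 is bonded to N3, doubly to its own methylene carbon, and singly to the inner carbon of the vinyl group. C1 and C2 are thus two neighbours of the same nitrogen atom. In the step, C1-C2 forms and C2-N3 breaks, which transfers C2 from N3 to C1. The product is neutral at every atom as drawn: N3 now bears N4 and C1, and C2 now bears C1, its methylene carbon and the vinyl group. Both barriers are electronic energies in the gas phase, counted from the minimum at the reactant end of the path, on geometries from B3LYP-D3(BJ)/def2-SVP. This step's barrier reads 31.5 kcal/mol at M06-2X/def2-TZVP and 32.7 kcal/mol at ωB97M-V/def2-TZVP, a move by +1.2 kcal/mol. The 155 steps of its class computed alike show -0.4 kcal/mol in the median for that change, eight of ten between -1.3 kcal/mol and +1.2 kcal/mol: this step lies at the upper edge of that span. In the median the class hardly moves, by -0.4 kcal/mol: what matters is the allowance; for a next step computed alike expect the barrier at ωB97M-V/def2-TZVP within 1.6 kcal/mol of its barrier at M06-2X/def2-TZVP plus the class's median: it held in eight of ten or more of these steps. For this step the sum of 31.5 kcal/mol and the median is 31.1 kcal/mol; the barrier at ωB97M-V/def2-TZVP is 32.7 kcal/mol, 1.6 kcal/mol away, within the allowance; without the median the distance is 1.2 kcal/mol; on this step the median added makes the miss larger, not smaller. This step is one of the 155 steps counted.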